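`Cl[C:7]1=[CH:9][CH:5]=[CH:6]CC1.O=C[CH:8]=[CH2:2]`

What happens to this cycloaddition when the formyl group on C8 of the dienophile gives way to a trifluoroacetyl group?

Good question, and we can begin with the drawing alone. Here is the formyl member as a labelled reaction: `Cl[C:7]1=[CH:9][CH:5]=[CH:6]CC1.O=C[CH:8]=[CH2:2]>>O=C[C@@H:8]1[C@H:6]2CC[C@:7](Cl)([CH:9]=[CH:5]2)[CH2:2]1`. The diene is `Cl[C:7]1=[CH:9][CH:5]=[CH:6]CC1`, with its chlorine on C7, one of its two end carbons; C6 is the other end. The dienophile is `O=C[CH:8]=[CH2:2]`, and in the second member it becomes `O=C(C(F)(F)F)[CH:8]=[CH2:2]`. Its end carbon C2 carries only hydrogens, and C8 carries the carbonyl group. Two bonds form, C7-C2 and C6-C8, and C9-C5 rises to a double bond, while C7-C9, C5-C6 and C8-C2 drop to single bonds. So the varied group stands on C8, an atom that gains a bond, and the carbonyl carbon of that group is next to it. The one difference is what that carbonyl carbon bears: a hydrogen in the formyl member, a trifluoromethyl group in the trifluoroacetyl member.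

Let us ask what the structures alone would lead one to expect. A forecaster reasoned that the trifluoromethyl group would pull electron density from the carbonyl and on from the alkene. It reasoned that this pull would lower the dienophile's empty orbital and make C8 more electrophilic, mistaking C8 for the alkene's electrophilic end, which is the far carbon, C2. It expected the trifluoroacetyl member to have the lower barrier, and it guessed a size for the gap between the two.

The setting, unless another is named: electronic energy, ωB97M-V/def2-TZVP//B3LYP-D3(BJ)/def2-SVP, the gas phase, with a barrier measured from the separated molecules. The blind forecast that the trifluoroacetyl member would have the lower barrier holds: the barrier in electronic energy above the separated molecules at ωB97M-V/def2-TZVP//B3LYP-D3(BJ)/def2-SVP in the gas phase for the trifluoroacetyl member, 13.3 kcal/mol, is lower than that for the formyl member, 17.7 kcal/mol. For the size of the gap, the blind forecast of 2.5 kcal/mol for the gap by which the trifluoroacetyl member would lie below the other, both barriers taken in electronic energy above the separated molecules at ωB97M-V/def2-TZVP//B3LYP-D3(BJ)/def2-SVP in the gas phase, came out 1.9 kcal/mol too small, which counts as a hit. Read from one member to the other, the barrier in electronic energy above the separated molecules at ωB97M-V/def2-TZVP//B3LYP-D3(BJ)/def2-SVP in the gas phase of the trifluoroacetyl member lies 4.4 kcal/mol below that of the formyl member.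

Now the two transition states. Bond orders are Wiberg bond orders in the IAO basis and charges are IAO charges, at B3LYP-D3(BJ)/def2-SVP. Begin with C6-C8, the new bond at the atom that carries the group: C6-C8 at the transition state of the formyl member, 2.45 Å, is shorter than that bond at the transition state of the trifluoroacetyl member, 2.53 Å. At C2, the other dienophile carbon, C7-C2 at the transition state of the formyl member, 2.11 Å, is longer than that bond at the transition state of the trifluoroacetyl member, 2.06 Å. Inside each member, the two new bonds can be set beside each other as well. At the transition state of the formyl member, C6-C8 is less advanced than C7-C2. C7-C2 is further along than C6-C8 at the transition state of the trifluoroacetyl member. The transition state is early in both members. For the charges, the two members are about the same in the charge on C7, the charge on C6, the charge on C2 and the charge on C8, all at the transition state. Then the products: the reaction energy in electronic energy between the separate, relaxed molecules of the two sides at ωB97M-V/def2-TZVP//B3LYP-D3(BJ)/def2-SVP in the gas phase for the formyl member, -37.9 kcal/mol, is higher than that for the trifluoroacetyl member, -39.5 kcal/mol.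

Does the barrier go along with the C6-C8 distance at the transition state in this pair?

In this pair the lower barrier in electronic energy above the separated molecules at ωB97M-V/def2-TZVP//B3LYP-D3(BJ)/def2-SVP in the gas phase goes with the longer C6-C8 distance at the transition state.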